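The step under discussion is `C[S@@:4](=O)[O:9][CH2:3][C:2]#[C:7]c1cccc(F)c1>>C[S@@:4](=O)(=[O:9])[C:7](c1cccc(F)c1)=[C:2]=[CH2:3]`. S4 carries a methyl group and an oxo oxygen, and it is joined through O9 to the methylene carbon C3. C3 sits on the alkyne carbon C2, and the other alkyne carbon, C7, bears a phenyl ring with a fluorine in the meta position.

The step drawn here, read from left to right, is a [2,3] rearrangement of a propargyl sulfinate to an allenyl sulfone.

As drawn, C7-S4 forms and C3-O9 breaks, while C2-C3 and O9-S4 each rise to a double bond and C2-C7 drops from a triple to a double bond. At the transition state the reacting atoms form a ring of five atoms. How high is that saddle point, and does its height remain one number when the kind of energy changes? From which minimum is it to be counted?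

Throughout, unless something else is named, an energy here is an electronic energy at ωB97M-V/def2-TZVP on geometries from B3LYP-D3(BJ)/def2-SVP in the gas phase, and a barrier is counted from the reactant at its lowest located minimum. For this saddle point the calculation finds a barrier of 28.0 kcal/mol in electronic energy above the reactant at its lowest located minimum at ωB97M-V/def2-TZVP//B3LYP-D3(BJ)/def2-SVP in the gas phase.

Zero-point energy comes next, and with it the saddle point stands at a barrier of 27.3 kcal/mol in electronic energy with zero-point energy above the reactant at its lowest located minimum at ωB97M-V/def2-TZVP//B3LYP-D3(BJ)/def2-SVP in the gas phase. Enthalpy places it at a barrier of 26.6 kcal/mol in enthalpy above the reactant at its lowest located minimum at ωB97M-V/def2-TZVP//B3LYP-D3(BJ)/def2-SVP in the gas phase.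

The free energy of activation is the difference in Gibbs free energy between the transition state and the reactant, the quantity that enters the rate constant of a step. With every mode treated as harmonic, the computed value is a barrier of 30.4 kcal/mol in free energy (harmonic, 1 atm) above the reactant at its lowest located minimum at ωB97M-V/def2-TZVP//B3LYP-D3(BJ)/def2-SVP in the gas phase. The treatment of the low modes after Grimme yields a barrier of 28.9 kcal/mol in free energy (low modes after Grimme, 1 atm) above the reactant at its lowest located minimum at ωB97M-V/def2-TZVP//B3LYP-D3(BJ)/def2-SVP in the gas phase. For the other standard state, the two treatments stand at a barrier of 30.4 kcal/mol in free energy (harmonic, 1 M) above the reactant at its lowest located minimum at ωB97M-V/def2-TZVP//B3LYP-D3(BJ)/def2-SVP in the gas phase and a barrier of 28.9 kcal/mol in free energy (low modes after Grimme, 1 M) above the reactant at its lowest located minimum at ωB97M-V/def2-TZVP//B3LYP-D3(BJ)/def2-SVP in the gas phase.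

Every value so far starts from the reactant at its lowest located minimum. The minimum at the reactant end of the path is a starting point of its own, and from there the calculation has a barrier of 25.9 kcal/mol in electronic energy above the minimum at the reactant end of the path at ωB97M-V/def2-TZVP//B3LYP-D3(BJ)/def2-SVP in the gas phase.

The path ends with a -13.2 kcal/mol reaction energy in electronic energy between the minima at the two ends of the path at ωB97M-V/def2-TZVP//B3LYP-D3(BJ)/def2-SVP in the gas phase. The step also shows a 0.2 kcal/mol reaction energy in electronic energy between the minima at the two ends of the path at B3LYP-D3(BJ)/def2-SVP in the gas phase.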